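Two aldehydes meet one furan. The furan `CO[c:4]1[cH:6][cH:3]o[cH:7]1` carries a methoxy group on C4, and C4 stands next to C7, one of the ring carbons that gains a new bond. The aldehyde is either `O=CC(F)F` or `O=CC1CCC1`. For the difluoromethyl member, the reaction as drawn is `CO[c:4]1[cH:6][cH:3]o[cH:7]1.FC(F)[CH:2]=[O:1]>>CO[C:4]1=[CH:6][C@@H:3]2O[C@H:7]1[C@@H:2](C(F)F)[O:1]2`. Two bonds form, C7-C2 and C3-O1. The one change is the group on C2, the carbonyl carbon, and C2 is itself an atom that gains a bond.

What should that change do? The forecaster reasoned that the methoxy group would push electron density into the furan. It reasoned that the readiness of the carbonyl to accept electrons would then govern the reaction. The cyclobutyl group should be mildly donating and leave a reluctant aldehyde. The difluoromethyl group should pull density out of the carbonyl and make C2 more electrophilic toward C7. The forecaster expected the difluoromethyl member to have the lower barrier, and it guessed the size of the gap.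

The level is ωB97M-V/def2-TZVP//B3LYP-D3(BJ)/def2-SVP in the gas phase, the energies are given in electronic energy and a barrier is counted from the separated molecules, unless something else is named. On the direction of the effect, the blind forecast that the difluoromethyl member would have the lower barrier holds: the barrier in electronic energy above the separated molecules at ωB97M-V/def2-TZVP//B3LYP-D3(BJ)/def2-SVP in the gas phase for the difluoromethyl member, 11.8 kcal/mol, is lower than that for the cyclobutyl member, 19.2 kcal/mol. The blind forecast of 4.0 kcal/mol for the gap by which the difluoromethyl member would lie below the other, both barriers taken in electronic energy above the separated molecules at ωB97M-V/def2-TZVP//B3LYP-D3(BJ)/def2-SVP in the gas phase, came out 3.4 kcal/mol too small. From one member to the other, the barrier in electronic energy above the separated molecules at ωB97M-V/def2-TZVP//B3LYP-D3(BJ)/def2-SVP in the gas phase of the cyclobutyl member lies 7.4 kcal/mol above that of the difluoromethyl member.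

What do the two transition states look like? At the transition state of each member the reacting atoms form a ring of six atoms, with the exo shape. By bond order is meant the Wiberg bond order in the IAO basis, by charge the IAO charge, at B3LYP-D3(BJ)/def2-SVP.

The varied group stands on C2, the atom that gains C7-C2. How far has that bond come beside C3-O1? In the calculation, at the transition state of the difluoromethyl member, C3-O1 is less advanced than C7-C2. For the other aldehyde, at the transition state of the cyclobutyl member, C3-O1 is less advanced than C7-C2. Along the path, the transition state is central in both members. Set side by side, the two members are about the same in the share of its change in bond order that C7-C2 has made, the share of its change in bond order that C3-O1 has made, the charge on C7, the charge on C3 and the charge on O1, all at the transition state.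

What of the atom that bears the group? On C2, the charge on C2 at the transition state of the cyclobutyl member, 0.14 e, is more positive than that at the transition state of the difluoromethyl member, 0.11 e.

Where does the step end? The products are `CO[C:4]1=[CH:6][C@@H:3]2O[C@H:7]1[C@@H:2](C(F)F)[O:1]2` and `CO[C:4]1=[CH:6][C@H:3]2O[C@@H:7]1[C@H:2](C1CCC1)[O:1]2`, in which C4-C6 is drawn as a double bond and C2-O1 as a single bond. For these two products, the reaction energy in electronic energy between the separate, relaxed molecules of the two sides at ωB97M-V/def2-TZVP//B3LYP-D3(BJ)/def2-SVP in the gas phase for the difluoromethyl member, -11.4 kcal/mol, is lower than that for the cyclobutyl member, -5.0 kcal/mol.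

For the method that supplied the geometries, the barrier in electronic energy above the separated molecules at B3LYP-D3(BJ)/def2-SVP in the gas phase for the cyclobutyl member, 18.0 kcal/mol, is higher than that for the difluoromethyl member, 9.4 kcal/mol.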